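`c1cncc([C:3](c2cccnc2)=[O+:6][O-:8])c1.C[OH:5]>>C[O:5][C:3](c1cccnc1)(c1cccnc1)[O:6][OH:8]`

`C1COC([C:3](C2OCCO2)=[O+:6][O-:8])O1.C[OH:5]>>C[O:5][C:3](C1OCCO1)(C1OCCO1)[O:6][OH:8]`

Taken from left to right as drawn, the one reaction is an addition of the O-H bond of a single water or alcohol molecule across a carbonyl oxide, computed in the gas phase and so is the other.

The 3-pyridyl member carries two 3-pyridyl groups on C3 where the 1,3-dioxolan-2-yl member carries two 1,3-dioxolan-2-yl groups, and that is the single change between the two structures. A 3-pyridyl group is a six-membered ring with one nitrogen, joined through a ring carbon with one carbon between it and that nitrogen. A 1,3-dioxolan-2-yl group is a five-membered ring with two oxygens, joined through the ring carbon that lies between those oxygens.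

In each member the left-hand side holds two molecules, the carbonyl oxide and methanol. The carbonyl oxide has C3 double-bonded to O6 and O6 bonded to O8, with a formal plus charge on O6 and a formal minus charge on O8. Methanol brings O5, which carries H5. The right-hand side holds one molecule with no formal charges. Its C3 bears O5, now a methoxy oxygen, and O6, and the chain from O6 runs through O8 to H5.

For both members, C3-O5 forms and O8-H5 forms. O5-H5 breaks. C3-O6 drops to a single bond.

The changed group sits on C3, an atom whose bonds change. The ring carbon of each group is bonded directly to C3, on the left-hand side and on the right-hand side alike.

Reaction energies are ranked with their signs, the more negative being the lower, and not ranked at 1.0 kcal/mol or less apart; a reaction energy is, for both members, the difference between the separate, relaxed molecules of the two sides, left-hand side subtracted from right-hand side; the four reaction energies are computed at B3LYP-D3(BJ)/def2-SVP for the gas phase; the structures of reactants and products were optimised once, at B3LYP-D3(BJ)/def2-SVP, and their harmonic frequencies come from that level too; free energy is meant at 298.15 K, with each molecule as an ideal gas at 1 atm; two molecules end as one in both reactions: translation and rotation are given up for vibration, a loss of entropy that the free energy counts and the electronic energy does not.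

In electronic energy the reaction energy of the 3-pyridyl member is -41.1 kcal/mol and that of the 1,3-dioxolan-2-yl member -56.3 kcal/mol; the 1,3-dioxolan-2-yl member's reaction energy is the lower of the two, by 15.2 kcal/mol.

The 3-pyridyl member has a reaction energy of -27.0 kcal/mol in free energy, the 1,3-dioxolan-2-yl member one of -39.5 kcal/mol; the two differ by 12.5 kcal/mol, with the 1,3-dioxolan-2-yl member the lower.

On paper, the 1,3-dioxolan-2-yl member's reaction forwards and the 3-pyridyl member's backwards add up to an exchange, whose energy is the 1,3-dioxolan-2-yl member's reaction energy less the 3-pyridyl member's.

Between electronic energy and free energy the shifts in reaction energy are +14.1 kcal/mol for the 3-pyridyl member, +16.8 kcal/mol for the 1,3-dioxolan-2-yl member; that takes the difference from -15.2 kcal/mol to -12.5 kcal/mol: a change of 2.7 kcal/mol.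

For 132 pairs from 95 reactions of the class, by size, reaction energies shift by 15.4 kcal/mol in the median and differences change by 0.7 kcal/mol; eight in ten differences change by no more than 1.6 kcal/mol; 87 pairs can be ranked in electronic energy, and in free energy the ranking is unchanged in 79, reversed in 1 and lost, as too close, in 7; that count includes this pair.

For a pair of the class that was not counted, take the difference as it stands in electronic energy and use that value in free energy: eight pairs out of ten stay within 1.6 kcal/mol; the ranking is kept in 79 of 87 ranked pairs; single reaction energies are shifted at least twice as much, 15.4 kcal/mol against 0.7 kcal/mol in the median; the 1.6 kcal/mol reflects how the differences scatter, not how accurate the harmonic treatment is.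

Carried over unchanged, this pair's difference would be off by 2.7 kcal/mol, outside the 1.6 kcal/mol allowed; in electronic energy as in free energy, the lower reaction energy belongs to the 1,3-dioxolan-2-yl member.

How often such an estimate holds was counted on some computed cases of the class; for further cases it may hold less often.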